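Start with what is drawn: `C/[CH:5]=[CH:9]\[CH:8]=[CH2:1].CN(C)C(=O)[C:4]#[CH:6]>>CN(C)C(=O)[C:4]1=[CH:6][C@H:5](C)[CH:9]=[CH:8][CH2:1]1`. C5 carries a methyl group and C1 is a bare methylene end. Between them the chain runs through C9 and C8, and the drawing sets the methyl group cis to C8 across the C9-C5 double bond. On the other partner, C4 and C6 are the two ends of the triple bond. C4 carries the dimethylamide group and C6 carries a single hydrogen. Two bonds form, C1-C4 and C5-C6, so a ring of six carbons closes. In the product C8-C9 rises to a double bond, while C1-C8 and C9-C5 each drop to a single bond. The triple bond C4-C6 ends up as a double bond.

As drawn, from left to right, this step is a Diels-Alder reaction with an alkyne as the dienophile.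

Turning an acyl group about its bond to the alkyne carbon can give more than one saddle point, and only one of them is given here, so its barrier is not shown to be the lowest; a check of eight reactions of amide, aldehyde, trifluoromethyl ketone and diester alkynes (b3lyp-d3bj with def2-svp, up to five starts each) found two to four, the two lowest about the same in height on six, close on two.

From the structures one would expect the barrier to sit above that of a simple diene with an activated alkene. The forecaster reasoned that the methyl group would press on the hydrogens of C1 when the diene takes up its reactive shape, and that this cost would carry into the transition state. It reasoned that an alkyne would be a poorer partner than the matching alkene. The forecaster argued that the amide would be a weaker activator than an ester group, with the nitrogen lone pair pushing electron density back into the carbonyl. The methyl group should also enrich the diene a little, and the forecaster took the pairing of C5 with C6 to be the favourable one, probably mistakenly, since a methyl group on C5 would usually favour pairing C1 with C6. The forecaster judged the barrier from the balance of these points. The forecaster expected a strongly negative reaction energy. It reasoned that two pi bonds would be traded for two sigma bonds and that the alkyne would relax to an alkene. Lost conjugation between the carbonyl and the new double bond was thought to be a minor cost, a mistaken premise for the product as drawn, where the carbonyl stays conjugated with C4-C6.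

Energies can now go on the step. Here the level is ωB97M-V/def2-TZVP//B3LYP-D3(BJ)/def2-SVP in the gas phase, energies are told in electronic energy and a barrier is measured from the separated molecules, save where something else is named. The climb to the saddle point comes out as a 23.8 kcal/mol barrier at ωB97M-V/def2-TZVP//B3LYP-D3(BJ)/def2-SVP in the gas phase, in electronic energy, above the separated molecules. The blind forecast of 25.0 kcal/mol for the barrier in electronic energy above the separated molecules at ωB97M-V/def2-TZVP//B3LYP-D3(BJ)/def2-SVP in the gas phase was 1.2 kcal/mol too high, which counts as a hit.

That figure is bare electronic energy, and other kinds of energy can be quoted for the same saddle point. With zero-point energy the calculation has a 25.0 kcal/mol barrier at ωB97M-V/def2-TZVP//B3LYP-D3(BJ)/def2-SVP in the gas phase, in electronic energy with zero-point energy, above the separated molecules. The enthalpy of activation is the heat that must be put in at constant pressure to bring the reactants to the saddle point, with zero-point and thermal energy counted in. For this quantity the calculation has a 24.4 kcal/mol barrier at ωB97M-V/def2-TZVP//B3LYP-D3(BJ)/def2-SVP in the gas phase, in enthalpy, above the separated molecules. At B3LYP-D3(BJ)/def2-SVP in the gas phase, enthalpy in place of electronic energy moves the barrier, counted from the separated molecules, by 0.6 kcal/mol: the two values count as about the same.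

Free energy comes next, with a 37.5 kcal/mol barrier at ωB97M-V/def2-TZVP//B3LYP-D3(BJ)/def2-SVP in the gas phase, in free energy (harmonic, 1 atm), above the separated molecules. At B3LYP-D3(BJ)/def2-SVP in the gas phase, free energy (harmonic, 1 atm) in place of electronic energy raises the barrier, counted from the separated molecules, by 13.7 kcal/mol. Treating the low modes after Grimme gives a 38.5 kcal/mol barrier at ωB97M-V/def2-TZVP//B3LYP-D3(BJ)/def2-SVP in the gas phase, in free energy (low modes after Grimme, 1 atm), above the separated molecules. In the other standard state the harmonic treatment gives a 35.6 kcal/mol barrier at ωB97M-V/def2-TZVP//B3LYP-D3(BJ)/def2-SVP in the gas phase, in free energy (harmonic, 1 M), above the separated molecules. The Grimme treatment there gives a 36.6 kcal/mol barrier at ωB97M-V/def2-TZVP//B3LYP-D3(BJ)/def2-SVP in the gas phase, in free energy (low modes after Grimme, 1 M), above the separated molecules.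

Where does the step lead? The path ends at a reaction energy of -60.5 kcal/mol at ωB97M-V/def2-TZVP//B3LYP-D3(BJ)/def2-SVP in the gas phase, in electronic energy, between the minima at the two ends of the path. The geometry method gives a reaction energy of -60.0 kcal/mol at B3LYP-D3(BJ)/def2-SVP in the gas phase, in electronic energy, between the minima at the two ends of the path. The last figure is a reaction energy of -64.3 kcal/mol at ωB97M-V/def2-TZVP//B3LYP-D3(BJ)/def2-SVP in the gas phase, in electronic energy, between the separate, relaxed molecules of the two sides. The blind forecast of -46.0 kcal/mol for the reaction energy in electronic energy between the separate, relaxed molecules of the two sides at ωB97M-V/def2-TZVP//B3LYP-D3(BJ)/def2-SVP in the gas phase was 18.3 kcal/mol too high.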